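`N(CCCCCCN)C(=O)c1[c:2]([O-:8])oc2c(cccc2)c1=O.C[CH2:9][Br:6]`

A: Two bonds are at stake, O8-C9 and C9-Br6, in `N(CCCCCCN)C(=O)c1[c:2]([O-:8])oc2c(cccc2)c1=O.C[CH2:9][Br:6]>>[O:8]([c:2]1oc2ccccc2c(c1C(NCCCCCCN)=O)=O)[CH2:9]C.[Br-:6]`. O8-C9 is the new bond, and C9-Br6 is lost.

B: What do the structures on each side show?

A: In the substrate, O8 is bonded to C2 and carries the negative charge. In the bromoethane, C9 is the methylene carbon bonded to Br6. In the products, O8 bridges C2 and C9, and Br6 stands alone as the bromide ion. The drawing shows a substitution of halide by an aryloxide.

B: How high is the barrier of this step? Is there one number for it, and in which kind of energy?

A: We need a convention for that: gas-phase electronic energy is meant, counted from the isolated molecules, if nothing else is said. Behind both energies and geometries stands a neural network potential, OrbMol v2. On that convention the step has a 17.0 kcal/mol barrier above the separated molecules, in electronic energy. The barrier rests on one initial conformer.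

B: Where does the next kind of energy place the same saddle point?

A: It carries a 29.4 kcal/mol barrier above the isolated molecules, in free energy (298 K and 1 atm, Grimme's treatment of low modes). The barrier from the isolated molecules grows by 12.4 kcal/mol as free energy replaces electronic energy.

B: What does the treatment of the low modes amount to?

A: Each vibration's entropy is placed between that of a harmonic oscillator and that of a free rotor, the softer the vibration the closer to the rotor, while zero-point energy and enthalpy stay harmonic.

B: Can the count begin anywhere besides the isolated molecules?

A: It can. The same saddle point has a 25.6 kcal/mol barrier above the complex of the two partners, in electronic energy. Counting from the partners' complex instead of the separate molecules adds 8.6 kcal/mol to the electronic barrier.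

B: And what does the free energy give for that count?

A: There the step has a 26.2 kcal/mol barrier above the partners' complex, in free energy. The potential imitates ωB97M-V/def2-TZVPD.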